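`[Pd+:5]<-1<-2([c:1]3c(cc(cc3)/N=N/C3=C4N(CCC4)CCC3)C(F)(F)F)(<-[P:2](CC[P:4]2(C(C)C)C(C)C)(C(C)C)C(C)C)<-[CH2:3]=[CH2:6]1`

P2 and P4 stay on Pd5 on both sides of the step, and the aryl ring keeps its trifluoromethyl group ortho to C1 and its azo link para to C1. That azo link ends in a six-membered ring fused to a five-membered ring, the two rings sharing their nitrogen.

The step is this one: `[Pd+:5]<-1<-2([c:1]3c(cc(cc3)/N=N/C3=C4N(CCC4)CCC3)C(F)(F)F)(<-[P:2](CC[P:4]2(C(C)C)C(C)C)(C(C)C)C(C)C)<-[CH2:3]=[CH2:6]1>>[Pd+:5]<-1<-2(<-[P:4](CC[P:2]1(C(C)C)C(C)C)(C(C)C)C(C)C)[CH2:6][CH2:3][c:1]12ccc(/N=N/C2=C3N(CCC3)CCC2)cc1C(F)(F)F`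

The step is an insertion of an alkene into a bond between cationic palladium and an aryl carbon. At the start Pd5 bears bis(diisopropylphosphino)ethane. The ethene unit C3-C6 and the aryl carbon C1 both sit on Pd5. The source of both geometries and energies is OrbMol v2, a neural network potential. In the drawing C1-C3 forms while Pd5-C3 breaks, Pd5-C1 loosens, C3-C6 goes from double to single and Pd5-C6 goes from dative to single. In the product a chain runs from Pd5 through C6 and C3 to C1.

Does the aryl carbon leave the metal once the new bond is made? At the end C1 still fills a site on Pd5, and the drawing gives this looser hold as an arrow. What stands opposite what on Pd5, and does the metal rearrange afterwards? On Pd5, C1 lies opposite P4 at the start and C6 opposite P2 at the end, and no rearranged form was calculated. Must the alkene turn before it inserts? At the start the alkene already lies near the plane of the other ligands, and the cost of turning it from an upright form is not counted. What balances the charge? The system is a singly charged cation, treated without a counterion.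

How far has the new bond formed at the top? C1-C3 passes from 2.67 Å through 2.07 Å at the top to 1.52 Å. Does the metal let go of its carbons by then? Pd5-C1 goes from 2.07 Å at the outset to 2.15 Å at the top, and Pd5-C3 goes from 2.35 Å through 2.36 Å at the top to 2.77 Å. What happens to the alkene bond and to the link from Pd5 to C6? C6-C3 is 1.36 Å at the outset, 1.41 Å at the top and 1.52 Å at the finish, and Pd5-C6 goes from 2.13 Å at the top to 2.07 Å at the finish. How do the phosphorus atoms respond? Pd5-P4 is 2.36 Å at the outset, 2.29 Å at the top and 2.24 Å at the finish, while Pd5-P2 runs from 2.31 Å at the outset to 2.34 Å at the top and to 2.41 Å at the finish.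

OrbMol v2 imitates ωB97M-V/def2-TZVPD, and a small network trained at that level on like steps corrected the electronic energies. What does the step cost, and what does it pay back? The zero is the starting form, in gas-phase electronic energy. The path passes a 5.8 kcal/mol barrier. One initial conformer stands behind the barrier. The step ends 20.7 kcal/mol below its start, which leaves a return barrier of 26.5 kcal/mol. Just this one step of the cycle was calculated.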